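The question is this: for the step `C[CH2:6][CH:9](C)[N:4]1[O:7][CH2:5]1>>C[CH2:6]/[N:4]=[CH:9]/C.[O:7]=[CH2:5]`, what barrier and what reaction energy does each level of theory give, and how far apart do the levels stand?

In the drawn reactant, N4 has three neighbours: O7, C5 and C9. N4, O7 and C5 make up a ring of three atoms, and C5 is the methylene end of that ring. C9 bears a hydrogen, a methyl group and an ethyl group, and C6 is the methylene carbon of that ethyl group, the atom bonded to C9. Reading across the arrow, the ethyl group has moved from C9 to N4: C6-N4 forms and C9-C6 breaks. The ring is gone as well: C5-N4 breaks and N4-O7 breaks. C5 and O7 leave as formaldehyde, in which C5-O7 rises to a double bond. In the imine that remains, C9-N4 rises to a double bond, with the methyl group on C9 and the ethyl group on N4.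

The saddle point of this step and the minima on both sides were optimised at B3LYP-D3(BJ)/def2-SVP in the gas phase, and every other level here is a single point on those structures. Three things are open. How high is the barrier at the level of the optimisation? What do the single points give for it? How large are the shifts against that level?

What follows is electronic energy at B3LYP-D3(BJ)/def2-SVP in the gas phase wherever nothing else is named, with each barrier counted from the minimum at the reactant end of the path. For the reacting molecule, the calculation finds a barrier in electronic energy above the minimum at the reactant end of the path at B3LYP-D3(BJ)/def2-SVP in the gas phase that comes to 53.0 kcal/mol. The first single point on these structures yields a barrier in electronic energy above the minimum at the reactant end of the path at B3LYP/def2-SVP//B3LYP-D3(BJ)/def2-SVP in the gas phase that comes to 53.2 kcal/mol. The second single point returns a barrier in electronic energy above the minimum at the reactant end of the path at ωB97M-V/def2-TZVP//B3LYP-D3(BJ)/def2-SVP in the gas phase that comes to 54.2 kcal/mol.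

Now the reaction energies, in the same sequence. The optimised minima give a reaction energy of -32.8 kcal/mol in electronic energy between the minima at the two ends of the path at B3LYP-D3(BJ)/def2-SVP in the gas phase. The first single point comes to a reaction energy of -34.1 kcal/mol in electronic energy between the minima at the two ends of the path at B3LYP/def2-SVP//B3LYP-D3(BJ)/def2-SVP in the gas phase. The second brings a reaction energy of -28.2 kcal/mol in electronic energy between the minima at the two ends of the path at ωB97M-V/def2-TZVP//B3LYP-D3(BJ)/def2-SVP in the gas phase.

That leaves the shifts of the barrier, taken in the same sequence. At B3LYP-D3(BJ)/def2-SVP, in electronic energy, the D3(BJ) dispersion term moves the barrier, counted from the minimum at the reactant end of the path, by 0.1 kcal/mol, which counts as about the same. For the second single point, going from B3LYP-D3(BJ)/def2-SVP to ωB97M-V/def2-TZVP//B3LYP-D3(BJ)/def2-SVP, in electronic energy in the gas phase, raises the barrier, counted from the minimum at the reactant end of the path, by 1.2 kcal/mol.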